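Start with the atoms that will react. The nitrone `C/[N+:7]([O-:6])=[CH:2]/c1ccccc1F` has a methyl group on N7, which carries the formal positive charge, and O6 on that nitrogen carries the formal negative charge. Its carbon end, C2, holds one hydrogen and a fluorophenyl ring, and C2 is doubly bonded to N7. The alkyne `c1coc([C:5]#[CH:3])n1` is a terminal one: C3 holds a hydrogen, and its partner in the triple bond, C5, carries an oxazolyl ring.

Which bonds can these two molecules make? Each end of the nitrone, C2 and O6, takes a new partner, and the alkyne offers two carbons. That gives two ways to join them. The substituted carbon at oxygen path is drawn as `C/[N+:7]([O-:6])=[CH:2]/c1ccccc1F.c1coc([C:5]#[CH:3])n1>>C[N:7]1[O:6][C:5](c2ncco2)=[CH:3][C@@H:2]1c1ccccc1F`: here C2-C3 forms and O6-C5 forms, and the carbon with the oxazolyl ring ends up bonded to oxygen. The substituted carbon at carbon path is drawn as `C/[N+:7]([O-:6])=[CH:2]/c1ccccc1F.c1coc([C:5]#[CH:3])n1>>C[N:7]1[O:6][CH:3]=[C:5](c2ncco2)[C@@H:2]1c1ccccc1F`: here C2-C5 forms and O6-C3 forms, and the carbon with the oxazolyl ring ends up bonded to carbon. On either path C2-N7 drops to a single bond and C3-C5 drops to a double bond. Each product holds a ring of five atoms: N7, O6 and the three carbons C2, C3 and C5.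

Which of the two should have the lower barrier? From the structures alone, the forecaster reasoned that the alkyne would have its larger frontier coefficient at C3. It thought that the oxazolyl ring would draw density away from C5. Joining C3 to C2 would then pair that coefficient with the carbon end of the nitrone, and O6 would close onto C5. The forecaster argued that this would also keep the oxazolyl ring away from the fluorophenyl ring. The forecaster expected that the substituted carbon at oxygen path would have the lower barrier, and it guessed a definite margin over the other path.

The setting, unless another is named: electronic energy, ωB97M-V/def2-TZVP//B3LYP-D3(BJ)/def2-SVP, the gas phase, with a barrier measured from the separated molecules. The blind forecast that the substituted carbon at oxygen path would have the lower barrier does not hold: the barrier in electronic energy above the separated molecules at ωB97M-V/def2-TZVP//B3LYP-D3(BJ)/def2-SVP in the gas phase on the substituted carbon at oxygen path, 13.7 kcal/mol, is higher than that on the substituted carbon at carbon path, 11.5 kcal/mol. On the margin, the blind forecast of 2.5 kcal/mol for the gap by which the substituted carbon at oxygen path would lie below the other, both barriers taken in electronic energy above the separated molecules at ωB97M-V/def2-TZVP//B3LYP-D3(BJ)/def2-SVP in the gas phase, came out 4.7 kcal/mol too large.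

How far have the two pairs come at their saddle points? Bond orders are Wiberg bond orders in the IAO basis, at B3LYP-D3(BJ)/def2-SVP. One saddle point shows C2-C3 at 2.09 Å and O6-C5 at 2.18 Å at the transition state of the substituted carbon at oxygen path. There, C2-C3 has covered 40% of the way to its product bond order, and O6-C5 has covered 27% of the way to its product bond order.

The rival saddle point has C2-C5 at 2.30 Å and O6-C3 at 1.91 Å at the transition state of the substituted carbon at carbon path. Here, C2-C5 has covered 27% of the way to its product bond order, and O6-C3 has covered 39% of the way to its product bond order. In both, the reacting atoms form a ring of five atoms. The transition state is early in both paths.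

How wide is the gap between the two barriers? The barrier in electronic energy above the separated molecules at ωB97M-V/def2-TZVP//B3LYP-D3(BJ)/def2-SVP in the gas phase of the substituted carbon at oxygen path lies 2.2 kcal/mol above that of the substituted carbon at carbon path. The substituted carbon at carbon path is favoured over the substituted carbon at oxygen path, of the paths computed.

Beyond the saddle points lie the products, `CN1OC(c2ncco2)=C[C@@H]1c1ccccc1F` and `CN1OC=C(c2ncco2)[C@@H]1c1ccccc1F`. How do these two rings compare? The reaction energy in electronic energy between the separate, relaxed molecules of the two sides at ωB97M-V/def2-TZVP//B3LYP-D3(BJ)/def2-SVP in the gas phase on the substituted carbon at oxygen path, -49.3 kcal/mol, is higher than that on the substituted carbon at carbon path, -51.8 kcal/mol.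

Finally, with the method used for the geometries, the barrier in electronic energy above the separated molecules at B3LYP-D3(BJ)/def2-SVP in the gas phase on the substituted carbon at carbon path, 7.5 kcal/mol, is lower than that on the substituted carbon at oxygen path, 9.6 kcal/mol.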